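`C=C[N:7]=[CH2:5].C=[C:1](C)[C:6]#N`

The ring of reacting atoms at the saddle point of this step has four members, C1, C6, C5 and N7, and the step is drawn as `C=C[N:7]=[CH2:5].C=[C:1](C)[C:6]#N>>C=C[N:7]([CH2:5][C:6]#N)[C:1](=C)C`. A carbon-carbon bond forms, a carbon-nitrogen bond forms, a carbon-carbon bond breaks and a carbon-nitrogen double bond becomes a single bond: this pattern the step shares with the other members of its class, steps that start from two molecules, all from a public data set, all recomputed at one level. The sorting looks at the changing bonds and at which of them share an atom, at nothing beyond in the molecules; the members hold up to 10 non-hydrogen atoms. One molecule, `C=C[N:7]=[CH2:5]`, is an imine: N7 is double-bonded to C5, a methylene end with two hydrogens, and the remaining substituent on N7 is a vinyl group. The other molecule, `C=[C:1](C)[C:6]#N`, is a nitrile built on an alkene carbon. Its C1 carries no hydrogen and has three neighbours: a terminal methylene joined by a double bond, a methyl group, and C6, the carbon of the cyano group. C6 has a triple bond to its nitrogen, and C1 is its single carbon neighbour. The cyano group changes carbons: C1-C6 breaks and C6-C5 forms. The alkene carbon C1 is joined to the imine nitrogen as C1-N7 forms, and C5-N7 drops to a single bond. The product is one molecule with two new bonds. N7 bears three carbon substituents: the vinyl group, C1 and C5. C1 has N7 where the cyano group was drawn, and C5 is a methylene set between N7 and the cyano group. The two barriers told here count from the separated molecules; in this class two molecules meet at the saddle point; all at B3LYP-D3(BJ)/def2-SVP, geometries and harmonic frequencies too, as ideal gases at 298.15 K and 1 atm each. To the electronic barrier are added the changes in zero-point energy and thermal enthalpy and the entropy term, which is minus the temperature times the change in entropy. The electronic barrier of this step, 59.0 kcal/mol, becomes 71.8 kcal/mol in free energy: the correction amounts to +12.8 kcal/mol. Taken alone the entropy term amounts to +12.5 kcal/mol; joining two freely moving molecules into one unit at the saddle point trades translation and rotation for vibration. 41 steps counted for the class: a median correction of +13.5 kcal/mol, four in five between +12.0 kcal/mol and +14.2 kcal/mol; this step's correction lies inside that range. The rule to carry over: electronic barrier plus 13.5 kcal/mol gives the barrier in free energy, within 1.5 kcal/mol for at least four in five counted steps. Applied here the rule yields 72.5 kcal/mol, the calculation 71.8 kcal/mol; that leaves 0.7 kcal/mol, which is inside the margin.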